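The forecaster thought of the silicon atom before anything else. The drawn step is `COC(=O)[C:4]1=[CH:1][CH:8]=[CH:2][C@H:9]1[SiH3:5]>>COC(=O)[C@:4]1([SiH3:5])[CH:1]=[CH:8][CH:2]=[CH:9]1`. On the left Si5 sits on the saturated ring carbon C9, and the ester group sits on C4, a double-bond carbon of the five-membered ring. On the right Si5 and the ester group share C4. As drawn, from left to right, this step is a [1,5]-sigmatropic shift of a silyl group around a cyclopentadiene ring. Si5-C4 forms and Si5-C9 breaks. C9-C2 rises to a double bond, C1-C8 rises to a double bond, C4-C1 drops to a single bond and C8-C2 drops to a single bond.

What would the transition state look like? The forecaster pictured silicon bridging C9 and C4 through a diffuse orbital. Both partial bonds should be long in that picture. The forecaster reasoned that the ester group would lose its conjugation with the diene on moving from a double-bond carbon to a saturated one. It reasoned that this loss and the new bond at a fully substituted carbon would leave the product less stable than the reactant. The transition state was expected to shift toward the product side, and the forecaster judged it late. The forming Si5-C4 distance should then be somewhat shorter than the breaking Si5-C9 distance.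

What would the shift cost? The forecaster reasoned that the barrier would be set by the cost of partly breaking the carbon-silicon bond as conjugation at C4 was given up. The forecaster concluded with a figure for the barrier and one for each of the two distances.

How high is the climb? Energies are given in enthalpy at ωB97M-V/def2-TZVP//B3LYP-D3(BJ)/def2-SVP in the gas phase, unless something else is named, and a barrier is counted from the reactant at its lowest located minimum. For this shift the calculation gives a barrier in enthalpy above the reactant at its lowest located minimum at ωB97M-V/def2-TZVP//B3LYP-D3(BJ)/def2-SVP in the gas phase that comes to 13.0 kcal/mol. The blind forecast of 19.0 kcal/mol for the barrier in enthalpy above the reactant at its lowest located minimum at ωB97M-V/def2-TZVP//B3LYP-D3(BJ)/def2-SVP in the gas phase lies 6.0 kcal/mol over the calculated value. The step as drawn carries a reaction energy of 4.5 kcal/mol in enthalpy between the separate, relaxed molecules of the two sides at ωB97M-V/def2-TZVP//B3LYP-D3(BJ)/def2-SVP in the gas phase.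

What kind of saddle point lies on the way? The path has a single stage, and the optimised structure has a single imaginary frequency of 320i cm-1.

Now the two distances at silicon. The bond to C9 starts with an Si5-C9 distance of 1.93 Å at the reactant end of the path. Next stands an Si5-C9 distance of 2.19 Å at the transition state. The forecast of 2.42 Å for Si5-C9 is 0.23 Å longer than the calculated value. On the other side of the silicon the computed geometry has an Si5-C4 distance of 2.15 Å. The forecast of 2.32 Å for Si5-C4 is 0.17 Å longer than the calculated value. Si5-C9 at the transition state, 2.19 Å, is longer than Si5-C4, 2.15 Å. The path closes with an Si5-C4 distance of 1.95 Å at the product end of the path.

The bonds and atoms of the saddle point come next. Charges are IAO charges and bond orders are Wiberg bond orders in the IAO basis, at B3LYP-D3(BJ)/def2-SVP. Around the ring the calculation has C9-C2 with a bond order of 1.40 at the transition state and C1-C8 with a bond order of 1.50. Beside them stand C4-C1 with a bond order of 1.26 and C8-C2 with a bond order of 1.39.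

What happens to the charges on the three atoms at the centre of the shift? Si5 begins with a charge of 0.65 e on Si5 at the reactant end of the path and reaches a charge of 0.71 e on Si5 at the transition state. C9 pairs a charge of -0.35 e on C9 at the reactant end of the path with a charge of -0.23 e on C9 at the transition state. C4 pairs a charge of -0.07 e on C4 at the reactant end of the path with a charge of -0.16 e on C4 at the transition state.

How far have the two bonds at silicon come? The saddle point holds Si5-C4 with a bond order of 0.42 and Si5-C9 with a bond order of 0.39. Si5-C4 stands at 54% of its change in bond order, and Si5-C9 stands at 55% of its change in bond order. The calculation assigns a synchronicity of 1.00 at the transition state. Si5-C4 makes up 47% of the stretching of the two forming and breaking bonds in the imaginary mode, and Si5-C9 makes up 53% of the stretching of the two forming and breaking bonds in the imaginary mode. The two forming and breaking bonds have made 54% of their change in bond order on average at the transition state. As to the place of the transition state on the path, the blind forecast that the transition state would be late does not hold: the transition state is central.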